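In `FC(F)(F)/[CH:1]=[CH:8]/[CH:9]=[CH2:3].c1cncc(C[CH:7]=[O:2])c1>>FC(F)(F)[C@H:1]1[CH:8]=[CH:9][CH2:3][C@@H:7](Cc2cccnc2)[O:2]1`, two bonds have to be made: C3-C7 closes between the methylene end of the diene and the aldehyde carbon, and C1-O2 closes between the carbon bearing the trifluoromethyl group and the aldehyde oxygen. As drawn, C7-O2, C3-C9 and C8-C1 each drop to a single bond, while C9-C8 rises to a double bond. The atoms C1, C8, C9, C3, C7 and O2 thus make up a six-membered ring in the product, with the trifluoromethyl group on C1 and the pyridylmethyl group on C7. The step drawn here, read from left to right, is a hetero-Diels-Alder reaction of a diene with a heterodienophile. The saddle point between the two sides has its reacting atoms in a ring of six atoms, and its shape is endo. This saddle point and the minima on both sides were optimised at B3LYP-D3(BJ)/def2-SVP, and every other level here is a single point on those structures. How high is the barrier, what is the reaction energy, and how far do these numbers differ from level to level? The level is B3LYP-D3(BJ)/def2-SVP in the gas phase, the energies are given in electronic energy and a barrier is counted from the separated molecules, unless something else is named. The step faces a barrier that comes to 17.5 kcal/mol above the separated molecules, in electronic energy at B3LYP-D3(BJ)/def2-SVP in the gas phase. Its overall balance is a -28.7 kcal/mol reaction energy between the separate, relaxed molecules of the two sides, in electronic energy at B3LYP-D3(BJ)/def2-SVP in the gas phase. What do the two single points give on the same structures? The first of them yields a barrier that comes to 20.3 kcal/mol above the separated molecules, in electronic energy at PBE0-D3(BJ)/def2-TZVP//B3LYP-D3(BJ)/def2-SVP in the gas phase. Its counterpart for the whole step is a -31.2 kcal/mol reaction energy between the separate, relaxed molecules of the two sides, in electronic energy at PBE0-D3(BJ)/def2-TZVP//B3LYP-D3(BJ)/def2-SVP in the gas phase. Set against B3LYP-D3(BJ)/def2-SVP, PBE0-D3(BJ)/def2-TZVP//B3LYP-D3(BJ)/def2-SVP raises the barrier, counted from the separated molecules, by 2.8 kcal/mol; both barriers are in electronic energy in the gas phase. The second single point yields a barrier that comes to 25.9 kcal/mol above the separated molecules, in electronic energy at ωB97X-D/def2-TZVP//B3LYP-D3(BJ)/def2-SVP in the gas phase. For the whole step it gives a -27.5 kcal/mol reaction energy between the separate, relaxed molecules of the two sides, in electronic energy at ωB97X-D/def2-TZVP//B3LYP-D3(BJ)/def2-SVP in the gas phase. Set against B3LYP-D3(BJ)/def2-SVP, ωB97X-D/def2-TZVP//B3LYP-D3(BJ)/def2-SVP raises the barrier, counted from the separated molecules, by 8.4 kcal/mol; both barriers are in electronic energy in the gas phase.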